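`Br[C:2]([CH:1]=[CH2:9])=[CH2:7].Fc1cccc([CH:5]=[O:8])c1`

Start with the drawing. Bromine sits on C2, an inner carbon of the diene, and C1 beside it carries one hydrogen; C7 and C9 are the two methylene ends. On the other molecule the aldehyde carbon C5 carries a benzene ring with fluorine in the meta position, and O8 is the aldehyde oxygen. The reaction as drawn: `Br[C:2]([CH:1]=[CH2:9])=[CH2:7].Fc1cccc([CH:5]=[O:8])c1>>Fc1cccc([C@H:5]2[CH2:9][CH:1]=[C:2](Br)[CH2:7][O:8]2)c1`.

As drawn, from left to right, this step is a hetero-Diels-Alder reaction of a diene with a heterodienophile.

C9-C5 and C7-O8 are the two new bonds, and the product has a six-membered ring of C5, C9, C1, C2, C7 and O8. C1-C2 rises to a double bond, while C9-C1, C2-C7 and C5-O8 each drop to a single bond.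

From the structures alone, how high should the climb be? The forecaster reasoned that the aldehyde must engage as a plain and weak partner with no catalyst present. It judged that such a thermal addition would be sluggish. It thought that the meta fluorine would help slightly by making the carbonyl a little more electrophilic. The forecaster argued that forming a carbon-carbon and a carbon-oxygen bond at once should put the barrier above that of an all-carbon case.

And the far end? The forecaster expected a trade of two pi bonds for two sigma bonds and a ring. It reasoned that the strong carbonyl pi bond would keep the gain under that of the all-carbon case. It thought that lost conjugation between aryl ring and carbonyl would trim the gain further. The forecaster concluded that the step would be exothermic.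

Here the level is ωB97M-V/def2-TZVP//B3LYP-D3(BJ)/def2-SVP in the gas phase, energies are told in electronic energy and a barrier is measured from the separated molecules, save where something else is named. The calculation gives the saddle point a barrier of 26.0 kcal/mol above the separated molecules, in electronic energy at ωB97M-V/def2-TZVP//B3LYP-D3(BJ)/def2-SVP in the gas phase. As for that height, the blind forecast of 32.0 kcal/mol for the barrier in electronic energy above the separated molecules at ωB97M-V/def2-TZVP//B3LYP-D3(BJ)/def2-SVP in the gas phase turned out 6.0 kcal/mol too high.

Now the kinds of energy. Zero-point energy is the vibrational energy that a molecule keeps even in its lowest state. Folding it in gives a barrier of 27.8 kcal/mol above the separated molecules, in electronic energy with zero-point energy at ωB97M-V/def2-TZVP//B3LYP-D3(BJ)/def2-SVP in the gas phase. Enthalpy brings a barrier of 27.0 kcal/mol above the separated molecules, in enthalpy at ωB97M-V/def2-TZVP//B3LYP-D3(BJ)/def2-SVP in the gas phase. With harmonic modes, the step has a barrier of 41.0 kcal/mol above the separated molecules, in free energy (harmonic, 1 atm) at ωB97M-V/def2-TZVP//B3LYP-D3(BJ)/def2-SVP in the gas phase. Grimme's treatment of the low modes gives a barrier of 42.2 kcal/mol above the separated molecules, in free energy (low modes after Grimme, 1 atm) at ωB97M-V/def2-TZVP//B3LYP-D3(BJ)/def2-SVP in the gas phase. Changing the standard state leaves a barrier of 39.1 kcal/mol above the separated molecules, in free energy (harmonic, 1 M) at ωB97M-V/def2-TZVP//B3LYP-D3(BJ)/def2-SVP in the gas phase. The low-mode version at that standard state comes to a barrier of 40.3 kcal/mol above the separated molecules, in free energy (low modes after Grimme, 1 M) at ωB97M-V/def2-TZVP//B3LYP-D3(BJ)/def2-SVP in the gas phase.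

Each of those counts from the separated molecules. The two partners also form a complex, the minimum at the reactant end of the path, and the count can start there. From that complex the calculation reaches a barrier of 29.0 kcal/mol above the complex of the two partners, in electronic energy at ωB97M-V/def2-TZVP//B3LYP-D3(BJ)/def2-SVP in the gas phase. The same start in free energy yields a barrier of 33.7 kcal/mol above the complex of the two partners, in free energy (harmonic, 1 M) at ωB97M-V/def2-TZVP//B3LYP-D3(BJ)/def2-SVP in the gas phase.

Now where the step leads. The path ends with a -21.5 kcal/mol reaction energy between the minima at the two ends of the path, in electronic energy at ωB97M-V/def2-TZVP//B3LYP-D3(BJ)/def2-SVP in the gas phase. The two sides show a -25.7 kcal/mol reaction energy between the separate, relaxed molecules of the two sides, in electronic energy at ωB97M-V/def2-TZVP//B3LYP-D3(BJ)/def2-SVP in the gas phase. The blind forecast of -18.0 kcal/mol for the reaction energy in electronic energy between the separate, relaxed molecules of the two sides at ωB97M-V/def2-TZVP//B3LYP-D3(BJ)/def2-SVP in the gas phase turned out 7.7 kcal/mol too high.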